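Before any number is trusted, it is worth fixing what the four paths share. The diene `Cl[C:5]([CH:7]=[CH2:6])=[CH2:1]` and the nitroalkene `C/[CH:4]=[CH:9]/[N+](=O)[O-]` are the same starting structures in every case. The diene carries its chlorine on C5, between the methylene ends C1 and C6. The alkene carries a methyl group on C4 and a nitro group on C9. In each path two carbon-carbon bonds form, C7-C5 rises to a double bond, C1-C5, C6-C7 and C4-C9 drop to single bonds, and the reacting atoms form a ring of six atoms at the transition state.

What differs is the pairing of the ends and the shape. In the two para paths C6-C9 forms and C1-C4 forms, as in `Cl[C:5]([CH:7]=[CH2:6])=[CH2:1].C/[CH:4]=[CH:9]/[N+](=O)[O-]>>C[C@H:4]1[CH2:1][C:5](Cl)=[CH:7][CH2:6][C@@H:9]1[N+](=O)[O-]`. In the two meta paths C6-C4 forms and C1-C9 forms, with the product `C[C@@H]1CC=C(Cl)C[C@H]1[N+](=O)[O-]`. Each pairing comes in an endo and an exo shape. Three things have to be known. How far have the new bonds come at each transition state? How high is each barrier? Do the products differ in energy?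

A word on the measure is needed: bond orders are Wiberg bond orders in the IAO basis, at B3LYP-D3(BJ)/def2-SVP. On the endo para path, C6-C9 has covered 26% of the way to its product bond order at the transition state of the endo para path, while C1-C4 has covered 42% of the way to its product bond order. Which of the two has come further? The answer of the calculation is that at the transition state of the endo para path, C6-C9 is less advanced than C1-C4. Turning to the endo meta path, C6-C4 has covered 38% of the way to its product bond order at the transition state of the endo meta path, and C1-C9 has covered 29% of the way to its product bond order. On the exo para path, C6-C9 has covered 27% of the way to its product bond order at the transition state of the exo para path, and C1-C4 has covered 43% of the way to its product bond order; here C1-C4 is further along than C6-C9 at the transition state of the exo para path. For the exo meta path, C6-C4 has covered 40% of the way to its product bond order at the transition state of the exo meta path, and C1-C9 has covered 29% of the way to its product bond order. Where along the way does each saddle point lie? By these bond orders, the transition state is early in all four paths.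

Now the energies, and with them a convention: unless something else is named, an energy here is an electronic energy at ωB97M-V/def2-TZVP on geometries from B3LYP-D3(BJ)/def2-SVP in the gas phase, and a barrier is counted from the separated molecules. The endo para path has an 18.1 kcal/mol barrier in electronic energy above the separated molecules at ωB97M-V/def2-TZVP//B3LYP-D3(BJ)/def2-SVP in the gas phase on the endo para path. The endo meta path shows a 19.1 kcal/mol barrier in electronic energy above the separated molecules at ωB97M-V/def2-TZVP//B3LYP-D3(BJ)/def2-SVP in the gas phase on the endo meta path. The exo para path comes to a 16.8 kcal/mol barrier in electronic energy above the separated molecules at ωB97M-V/def2-TZVP//B3LYP-D3(BJ)/def2-SVP in the gas phase on the exo para path. The exo meta path has an 18.0 kcal/mol barrier in electronic energy above the separated molecules at ωB97M-V/def2-TZVP//B3LYP-D3(BJ)/def2-SVP in the gas phase on the exo meta path. How wide is the spread? The four barriers span a range of 2.3 kcal/mol between the lowest and the highest value of the barrier in electronic energy above the separated molecules at ωB97M-V/def2-TZVP//B3LYP-D3(BJ)/def2-SVP in the gas phase in the series.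

Do the products tell the paths apart? The computed reaction energies stand, in rising order of the reaction energy in electronic energy between the separate, relaxed molecules of the two sides at ωB97M-V/def2-TZVP//B3LYP-D3(BJ)/def2-SVP in the gas phase: the endo para path, -49.9 kcal/mol, and the exo para path, -49.9 kcal/mol, and the endo meta path, -49.5 kcal/mol, and the exo meta path, -49.5 kcal/mol, about the same.

Then the verdict. The exo para path is favoured over the exo meta path, of the paths computed. As for the gap, from the exo para path to the exo meta path the barrier in electronic energy above the separated molecules at ωB97M-V/def2-TZVP//B3LYP-D3(BJ)/def2-SVP in the gas phase goes up by 1.2 kcal/mol, from 16.8 kcal/mol to 18.0 kcal/mol. What does the shape alone do within the para pairing? Computed, from the endo para path to the exo para path the barrier in electronic energy above the separated molecules at ωB97M-V/def2-TZVP//B3LYP-D3(BJ)/def2-SVP in the gas phase goes down by 1.3 kcal/mol, from 18.1 kcal/mol to 16.8 kcal/mol.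

What else sets the transition states apart? One measure is how evenly the bonds change, and the four paths stand, in rising order of the synchronicity at the transition state: the exo para path, 0.77, and the endo para path, 0.78, about the same; the exo meta path, 0.85, and the endo meta path, 0.86, about the same.

Does the geometry's own level tell of the two exo paths as well? There the exo para path has a 9.7 kcal/mol barrier in electronic energy above the separated molecules at B3LYP-D3(BJ)/def2-SVP in the gas phase on the exo para path. The exo meta path has an 11.2 kcal/mol barrier in electronic energy above the separated molecules at B3LYP-D3(BJ)/def2-SVP in the gas phase on the exo meta path.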